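Five atoms make up the ring in which the bonds change, and a careful reader wants them named before anything is claimed about them; the drawing of the 3-cyanophenyl member names them: `N#Cc1cccc([N:6]=[N+:7]=[N-:3])c1.C/[CH:2]=[CH:5]/[N+](=O)[O-]>>C[C@@H:2]1[N:3]=[N:7][N:6](c2cccc(C#N)c2)[C@H:5]1[N+](=O)[O-]`. Read around that ring, the atoms are N6, N7 and N3 of the azide chain and C2 and C5 of the alkene. N6 is the nitrogen that carries the phenyl ring, N3 is the terminal nitrogen of the chain, C5 carries the nitro group, and C2 carries the methyl group. Two bonds form, N6-C5 and N3-C2. In the drawn product, C5-C2 drops to a single bond, and N6-N7 drops to a single bond. Nothing leaves: every atom of the two starting molecules stands in the product.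

What, then, is the same in all five members, and what is different? The alkene is one and the same molecule throughout, `C/C=C/[N+](=O)[O-]`. The variation sits in the group on N6, outside the ring of five atoms, on the phenyl ring attached to that nitrogen. Does any member make its new bonds at other atoms? As drawn, none does: the same two bonds form in each, and the reacting atoms form a ring of five in every transition state.

The members can be sorted in two ways, and both can be read off the drawings. By element or group, two members carry a cyano group: the 3-cyanophenyl member, already drawn, and the 4-cyanophenyl member, `N#Cc1ccc([N:6]=[N+:7]=[N-:3])cc1`. Two carry a chlorine atom: the 3-chlorophenyl member, `[N-:3]=[N+:7]=[N:6]c1cccc(Cl)c1`, and the 4-chlorophenyl member, `[N-:3]=[N+:7]=[N:6]c1ccc(Cl)cc1`. One carries a fluorine atom: the 4-fluorophenyl member, `[N-:3]=[N+:7]=[N:6]c1ccc(F)cc1`. By place, the 4-cyanophenyl, 4-chlorophenyl and 4-fluorophenyl members have the group on the phenyl carbon opposite the one bonded to N6. The 3-cyanophenyl and 3-chlorophenyl members have it on the next carbon but one from the carbon bonded to N6.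

The drawings stop there. They say which bonds have to form, and they give no height for the path. An energy has to come from the calculation, and its terms have to be fixed before any value can be weighed. Unless the sentence names something else, read every energy as electronic energy at ωB97M-V/def2-TZVP on geometries from B3LYP-D3(BJ)/def2-SVP in the gas phase and every barrier as measured from the separated molecules.

How high is the barrier in each of the five? The calculation ranks the members, in rising order of the barrier in electronic energy above the separated molecules at ωB97M-V/def2-TZVP//B3LYP-D3(BJ)/def2-SVP in the gas phase: the 4-fluorophenyl member, 18.7 kcal/mol, and the 4-chlorophenyl member, 18.9 kcal/mol, and the 3-chlorophenyl member, 19.0 kcal/mol, and the 3-cyanophenyl member, 19.2 kcal/mol, and the 4-cyanophenyl member, 19.4 kcal/mol, about the same. And how wide is that span when it is put as one figure? The series as a whole covers a range of 0.7 kcal/mol between the lowest and the highest value of the barrier in electronic energy above the separated molecules at ωB97M-V/def2-TZVP//B3LYP-D3(BJ)/def2-SVP in the gas phase in the series.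

A careful reader now asks what else changes from one member to the next, and takes one quantity at a time. Start with the two ends of the step: what is the energy of the closed ring against the two separate molecules, member by member? The computed values run, in rising order of the reaction energy in electronic energy between the separate, relaxed molecules of the two sides at ωB97M-V/def2-TZVP//B3LYP-D3(BJ)/def2-SVP in the gas phase: the 4-cyanophenyl member, -31.3 kcal/mol, and the 3-chlorophenyl member, -31.2 kcal/mol, and the 4-chlorophenyl member, -31.2 kcal/mol, and the 3-cyanophenyl member, -31.1 kcal/mol, and the 4-fluorophenyl member, -31.0 kcal/mol, about the same.

Next comes the transition state itself. Before any bond is given a degree of progress, the measure has to be stated: the bond orders are of Wiberg's kind, in the IAO basis, at B3LYP-D3(BJ)/def2-SVP. How far have the two new bonds come in the member with the fluorine atom? In the calculation, N6-C5 has covered 32% of the way to its product bond order at the transition state of the 4-fluorophenyl member, and N3-C2 has covered 43% of the way to its product bond order. Do those figures move when a cyano group takes the same place on the phenyl ring? N6-C5 has covered 32% of the way to its product bond order at the transition state of the 4-cyanophenyl member, and N3-C2 has covered 43% of the way to its product bond order. And with a chlorine atom on the other carbon of the phenyl ring? N6-C5 has covered 32% of the way to its product bond order at the transition state of the 3-chlorophenyl member, and N3-C2 has covered 43% of the way to its product bond order.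

What do the two bonds come to when they are averaged? For this, the calculation has the two forming bonds have made 37% of their change in bond order on average at the transition state of the 4-fluorophenyl member, and the two forming bonds have made 38% of their change in bond order on average at the transition state of the 4-cyanophenyl member.

How evenly do the two new bonds share the change? One number for each member answers that. The optimised structures give a synchronicity of 0.84 at the transition state of the 4-fluorophenyl member and a synchronicity of 0.85 at the transition state of the 4-chlorophenyl member. Beside these stand a synchronicity of 0.85 at the transition state of the 3-chlorophenyl member and a synchronicity of 0.85 at the transition state of the 3-cyanophenyl member. The remaining member shows a synchronicity of 0.86 at the transition state of the 4-cyanophenyl member.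

One question is left: where on the path does the saddle point stand across the series? On that, the transition state is early in all five members.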